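`O=C(Nc1ccc2ccccc2n1)c1c[n:3][n:9](-[c:6]2[c:4]([F:8])ccc[c:5]2[F:2])[c:7]1[CH3:1]`

We start at the left of the board with a quinoline, whose carbon beside the ring nitrogen carries the nitrogen of a secondary amide. The amide carbonyl carbon sits on a pyrazole ring, and that pyrazole holds a phenyl ring on its nitrogen N9, joined through the single bond N9-C6. Here is the whole molecule: `O=C(Nc1ccc2ccccc2n1)c1c[n:3][n:9](-[c:6]2[c:4]([F:8])ccc[c:5]2[F:2])[c:7]1[CH3:1]`. The origin of both geometries and energies is a neural network potential named OrbMol v2. We leave the quinoline and the amide aside for now, out on the far edge of the pyrazole, and we fix our eyes on N9-C6, the bond that carries the motion. The step is a rotation about the bond linking two aromatic rings, by way of the flat form. To read this motion, we walk around the axis and list what sits on each ring atom beside it. Around N9-C6, C5 bears a fluorine, C4 bears a fluorine, C7 bears a methyl group and N3 is bare. Now we rotate the phenyl ring in our heads, with the pyrazole held still. Going through the plane brings C7 past C4 and N3 past C5.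

That leaves several questions on the board. How far from one plane do the rings sit at rest, and do they reach it at the saddle? Does the axis bond stretch on the way through, and does the angle at N9 open? Which contact gets tightest, the methyl side or the bare nitrogen side? What does the crossing cost, and do the ends differ in energy?

We take the rings first. In the starting form the angle between the two ring planes is about 70°, at the top of the barrier 1°, in the final form about 70°. We check this against a torsion. The torsion angle C7-N9-C6-C5 is -179° at the top of the barrier. Next come the bond itself and the angle beside it. N9-C6 goes from 1.41 Å through 1.44 Å at the top of the barrier to 1.41 Å. The angle C7-N9-C6 is 127° in the starting form, 135° at the top of the barrier and 127° in the final form. Now we go to the contacts, on each side of the pyrazole. Where C7 passes C4, H1···F8 closes to 2.26 Å at the top of the barrier. Where N3 passes C5, the nearest approach is N3···F2 at 2.47 Å. The potential was built to copy ωB97M-V with def2-TZVPD. With the shapes in hand, we move to the energies. Gas-phase electronic energy is meant, measured from the first minimum, where nothing else is named. Up the path, we write down a climb of 17.1 kcal/mol in electronic energy to the saddle point and a barrier of 18.7 kcal/mol in free energy at 298 K, Grimme's treatment of low modes. The path started from a single starting conformer. We then compare the ends of the path. End minus start is 0.1 kcal/mol in electronic energy, too little to call one the lower. In free energy at 298 K the end lies at -0.3 kcal/mol against the start. We add one last note about the drawing. A turn in the opposite sense is equivalent in the drawing, as one ring is symmetric about the axis, and was not computed.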